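What the forecaster could see was the drawn reactant `C[O:7][C:5](=O)[N:2]=[C:6](N)N`, the drawn product `C[O:7][C:6](N)(N)[N:2]=[C:5]=O`, the bonds that change and the level at which the question was posed. What it could not see was any geometry, any energy or any bond order from the calculation. The case is therefore a clean test of how far reasoning from structures alone carries for this one rearrangement.

The drawing itself says a good deal. O7 carries a methyl group and is bonded to C5, the carbon that also bears the doubly bonded oxygen. N2 joins C5 to C6, and C6 bears two amino groups. In the step C6-O7 forms and C5-O7 breaks. The methoxy group thus moves from one carbon neighbour of N2 to the other. C6-N2 drops to a single bond, and C5-N2 rises to a double bond. C6 ends with four single bonds, and C5 ends doubly bonded both to N2 and to its oxygen. The reacting atoms C5, N2, C6 and O7 form a ring of four atoms at the transition state.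

The forecaster reasoned that the reactant is a comfortable, fully conjugated framework. It reasoned that the product gives up much of this delocalisation once C6 becomes tetrahedral. The step was therefore expected to cost energy overall, and the forecaster inferred that the transition state would sit late. The forecaster argued that the amino groups on C6 should help that carbon accept the oxygen (probably a mistake, since these π donors make C6 less electrophilic), and that the developing cumulated unit at C5 should help that carbon release it. In the forecaster's view neither effect could remove the intrinsic cost of passing an oxygen across a four-centre arrangement with poor orbital alignment. A costly unimolecular rearrangement was accordingly expected. For the geometry, the forecaster pictured a breaking bond that would already be long, and it expected the forming bond to be somewhat shorter yet still removed from a full single bond.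

The geometry comes first. In the optimised saddle point the new contact appears as C6-O7 at 1.82 Å at the transition state. The forecast of 1.90 Å for C6-O7 was 0.08 Å too long, which counts as a hit. The bond to the departing carbon starts with C5-O7 at 1.39 Å at the reactant end of the path, and the saddle point has C5-O7 at 1.92 Å at the transition state. On this second distance, the forecast of 1.98 Å for C5-O7 was 0.06 Å too long, which counts as a hit. The stationary point carries a single imaginary frequency of 381i cm-1, and within that mode C6-O7 makes up 49% of the stretching of the two forming and breaking bonds in the imaginary mode.

Lengths alone do not tell how much bonding has been transferred. For that question, charges are IAO charges and bond orders are Wiberg bond orders in the IAO basis, at B3LYP-D3(BJ)/def2-SVP. By this measure C6-O7 stands at 48% of its change in bond order at the transition state, while C5-O7 stands at 68% of its change in bond order. On average the two forming and breaking bonds stand at 58% of their change in bond order. The hinge bonds show a C6-N2 bond order of 1.05 and a C5-N2 bond order of 1.63. The migrating oxygen carries -0.39 e on O7 at the reactant end of the path and -0.50 e on O7 at the transition state. As to where the saddle point lies along the path, the blind forecast that the transition state would be late does not hold: the transition state is central.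

The energy remains. For everything that concerns it, the level is ωB97M-V/def2-TZVP//B3LYP-D3(BJ)/def2-SVP in the gas phase and the energies are given in electronic energy, unless something else is named; a barrier is counted from the minimum at the reactant end of the path. The computed profile has a reaction energy in electronic energy between the minima at the two ends of the path at ωB97M-V/def2-TZVP//B3LYP-D3(BJ)/def2-SVP in the gas phase that comes to 17.8 kcal/mol. The climb to the four-membered saddle point is a barrier in electronic energy above the minimum at the reactant end of the path at ωB97M-V/def2-TZVP//B3LYP-D3(BJ)/def2-SVP in the gas phase that comes to 42.3 kcal/mol. For this height, the blind forecast of 44.0 kcal/mol for the barrier in electronic energy above the minimum at the reactant end of the path at ωB97M-V/def2-TZVP//B3LYP-D3(BJ)/def2-SVP in the gas phase was 1.7 kcal/mol too high, which counts as a hit.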